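What exactly changes between the atoms of this step, and what does its barrier say for a next step of its class?

In `CCOC(=O)[C:4](=[O:6])[CH2:3][Si:8](C)(C)C>>CCOC(=O)[C:4]([O:6][Si:8](C)(C)C)=[CH2:3]` the bond to make is Si8-O6 and the bond to break is Si8-C3. The step drawn here, read from left to right, is a 1,3-shift of a silyl group from carbon to oxygen.

The reactant, read as drawn, is an ethyl ester whose carbonyl carbon is joined to a second carbonyl carbon, C4. C4 carries the ketone oxygen O6 through a double bond. O6 is bonded to C4 alone. The third neighbour of C4 is C3, a methylene carbon with two hydrogens, joined to C4 by a single bond. C3 also holds Si8, and Si8 carries three methyl groups. The molecule has no ring and no formal charge on any atom. The four reacting atoms form an open chain as drawn: Si8 on C3, C3 on C4, C4 on O6.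

Two other bonds change their order. C3-C4 rises to a double bond. C4-O6 drops to a single bond. The three methyl groups stay on Si8 throughout the step, and the two hydrogens stay on C3. The ester group stays on C4 as drawn, with its ethyl group and both its oxygens untouched. No atom enters or leaves, and no hydrogen changes place.

What is new in the product is a methylene end at C3 and a silicon-oxygen bond at O6: C3 now bears its two hydrogens and the double bond to C4, O6 bridges C4 and Si8, and C4 keeps the ester group.

Barriers from the reactant at its lowest located minimum, in electronic energy, in the gas phase, on geometries optimised at B3LYP-D3(BJ)/def2-SVP. From B3LYP-D3(BJ)/def2-SVP to ωB97M-V/def2-TZVP this step's barrier goes from 37.5 kcal/mol to 34.1 kcal/mol: by -3.4 kcal/mol. That move has a median of -3.5 kcal/mol in its class (118 steps computed alike) and runs from -4.1 kcal/mol to -2.7 kcal/mol in eight of ten: this step lies inside that span. For a next step of this class computed alike: add the class's median to the barrier at B3LYP-D3(BJ)/def2-SVP and allow for 0.8 kcal/mol: in eight of ten or more of these steps the sum lay that near the barrier at ωB97M-V/def2-TZVP. For this step too the sum came within the allowance: 34.0 kcal/mol, 0.1 kcal/mol from its barrier at ωB97M-V/def2-TZVP; with nothing added the two barriers lie 3.4 kcal/mol apart; this step is itself among the 118 steps counted.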